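In `C/[CH:3]=[CH:9]/CO.Fc1c(F)c(F)c([C:7](=[O:10])[O:4][OH:6])c(F)c1F>>C[C@H:3]1[C@H:9](CO)[O:6]1.Fc1c(F)c(F)c([C:7]([OH:10])=[O:4])c(F)c1F`, the bonds that have to be made are C3-O6, C9-O6 and H6-O10, and the bonds that have to be broken are O6-H6 and O6-O4. As drawn, from left to right, this step is an epoxidation of an alkene by a peracid (the Prilezhaev reaction).

The alkene, `C/[CH:3]=[CH:9]/CO`, is a four-carbon chain with a trans double bond between C3 and C9. C3 carries a methyl group and one hydrogen, and C9 carries one hydrogen and a hydroxymethyl group. The peracid, `Fc1c(F)c(F)c([C:7](=[O:10])[O:4][OH:6])c(F)c1F`, has a benzene ring with five fluorine atoms, and the sixth ring carbon bears C7. C7 is a carbonyl carbon, double-bonded to O10 and single-bonded to O4; O4 is joined to O6, and O6 carries H6.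

O6 is the oxygen that passes to the alkene: O6-O4 breaks, while C3-O6 and C9-O6 form, and C3-C9 drops to a single bond. H6 passes from O6 to O10: O6-H6 breaks and H6-O10 forms. At the other end of the peroxy chain, C7-O10 drops to a single bond and O4-C7 rises to a double bond. The bonds to the fluorine atoms, the methyl group and the hydroxymethyl group stay as drawn.

New in `C[C@H:3]1[C@H:9](CO)[O:6]1` is a three-membered ring of C3, C9 and O6, with C3 bearing the methyl group and C9 the hydroxymethyl group. New in `Fc1c(F)c(F)c([C:7]([OH:10])=[O:4])c(F)c1F` is the carboxylic acid group at C7, with O4 as its carbonyl oxygen and O10 bearing the former H6.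

Gas phase, electronic energies, barriers from the complex of the two partners; the geometries come from B3LYP-D3(BJ)/def2-SVP. Counted from the separated molecules this step's barrier at B3LYP-D3(BJ)/def2-SVP is 1.8 kcal/mol: the two first bind to a complex 11.2 kcal/mol below them, and it is from that complex that the climb to the saddle point starts; so the barriers here count from it. Keep basis-set superposition in mind: with a double-zeta basis, partners that sit close use each other's basis functions, so the complex and the saddle point both come out a few kcal/mol too low relative to the separated molecules. The barrier of this step: 13.0 kcal/mol at B3LYP-D3(BJ)/def2-SVP; 21.4 kcal/mol at ωB97M-V/def2-TZVP; the move, +8.4 kcal/mol. In its class, 176 steps computed alike, the same change comes to +9.1 kcal/mol in the median and to between +8.0 kcal/mol and +10.3 kcal/mol in eight of ten: this step lies inside that span. What to allow for on a next step of this class computed alike: 1.2 kcal/mol around the barrier at B3LYP-D3(BJ)/def2-SVP with the class's median added, as in eight of ten or more of these steps. This step's own sum, 22.1 kcal/mol, misses its barrier at ωB97M-V/def2-TZVP by 0.7 kcal/mol: within the allowance; with nothing added the two barriers lie 8.4 kcal/mol apart; this step is itself among the 176 steps counted.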